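`CO[C@@H:3]1[CH:6]=[CH:5][O:7]1`

The bonds to be made and broken among C3, C5, C6 and O7 are read off the reaction as drawn, `CO[C@@H:3]1[CH:6]=[CH:5][O:7]1>>CO/[CH:3]=[CH:6]/[CH:5]=[O:7]`. As drawn, from left to right, this step is a four-electron ring opening of a 2H-oxete. The reactant, `CO[C@@H:3]1[CH:6]=[CH:5][O:7]1`, holds a four-membered ring of three carbons and one oxygen, running C3, C6, C5, O7 and closed by the bond from O7 to C3. C3 is the one saturated ring carbon: it carries a methoxy group and one hydrogen, and it is a stereocentre with a defined configuration in the drawing. The methoxy oxygen is bonded to C3 and to its methyl group, and it stands outside the ring and outside the set of changing bonds. C5 and C6 each carry one hydrogen and are joined by the ring's double bond. O7 has two single bonds, to C3 and to C5, and bears no other group. No atom is drawn with a formal charge. One bond has to be broken outright: O7-C3 breaks. No new bond has to be made between atoms that are unbonded in the reactant, and the other three changes are changes of order in bonds already present. C6-C3 rises to a double bond. O7-C5 rises to a double bond. C5-C6 drops to a single bond. The product, `CO/[CH:3]=[CH:6]/[CH:5]=[O:7]`, is an open chain with no ring: C3 is now a vinylic carbon bearing the methoxy group, C5 is an aldehyde carbon, and the new carbon-carbon double bond is drawn with the methoxy and aldehyde groups trans. Geometries from B3LYP-D3(BJ)/def2-SVP; on them electronic energies in the gas phase, barriers from the reactant at its lowest located minimum. -1.8 kcal/mol: by so much this step's barrier moves from B3LYP-D3(BJ)/def2-SVP, 10.3 kcal/mol, to B3LYP-D3(BJ)/def2-TZVP, 8.5 kcal/mol. Eight of ten of the 206 steps of its class computed alike show a move between -2.4 kcal/mol and -1.3 kcal/mol, with a median of -1.8 kcal/mol: this step lies inside that span. For a next step of this class computed alike: add the class's median to the barrier at B3LYP-D3(BJ)/def2-SVP and allow for 0.6 kcal/mol: so near the sum came to the barrier at B3LYP-D3(BJ)/def2-TZVP in eight of ten or more of these steps. On this step itself 10.3 kcal/mol with the median added gives 8.5 kcal/mol, 0.0 kcal/mol from the 8.5 kcal/mol at B3LYP-D3(BJ)/def2-TZVP: within that allowance.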